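Student: When somebody quotes "the barrier" of this cycloaddition, which number do they mean?

Tutor: Let us start with what the drawings show. In `CC[C:7]#[N+:1][O-:8]` the carbon C7 carries an ethyl group and is joined to N1, which bears the formal positive charge; O8 bears the negative one. In `O=C1C=C(Cl)C(=O)[CH:6]=[CH:2]1` the atoms C6 and C2 are the two ends of a ring double bond, each carries one hydrogen, and each sits next to a carbonyl carbon. The chlorine stands on the other double bond of the six-membered ring. In the step, C7-C6 forms and O8-C2 forms, and the product is `CCC1=NO[C@H]2C(=O)C=C(Cl)C(=O)[C@@H]12`.

The forecaster reasoned that two carbonyl groups beside the alkene should make it a reactive partner. It reasoned that a nitrile oxide would need little bending on the way up, and that the ethyl group would hardly stand in the way. For the reaction energy, the forecaster argued that trading two pi bonds for two sigma bonds should release much energy, but that the loss of conjugation and a cis-fused new ring would take some of it back.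

Before any number, one convention: unless something else is named, an energy here is an electronic energy at ωB97M-V/def2-TZVP on geometries from B3LYP-D3(BJ)/def2-SVP in the gas phase, and a barrier is counted from the separated molecules. At the saddle point the calculation finds a barrier in electronic energy above the separated molecules at ωB97M-V/def2-TZVP//B3LYP-D3(BJ)/def2-SVP in the gas phase that comes to 6.4 kcal/mol. On the height of the climb, the blind forecast of 11.0 kcal/mol for the barrier in electronic energy above the separated molecules at ωB97M-V/def2-TZVP//B3LYP-D3(BJ)/def2-SVP in the gas phase lies 4.6 kcal/mol over the calculated value. The blind forecast of -36.0 kcal/mol for the reaction energy in electronic energy between the separate, relaxed molecules of the two sides at ωB97M-V/def2-TZVP//B3LYP-D3(BJ)/def2-SVP in the gas phase lies 5.6 kcal/mol over the calculated value.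

Now walk through the kinds of energy for the same saddle point. With the vibrations at rest counted in, there is a barrier in electronic energy with zero-point energy above the separated molecules at ωB97M-V/def2-TZVP//B3LYP-D3(BJ)/def2-SVP in the gas phase that comes to 7.4 kcal/mol. Next comes a barrier in enthalpy above the separated molecules at ωB97M-V/def2-TZVP//B3LYP-D3(BJ)/def2-SVP in the gas phase that comes to 6.8 kcal/mol. The free energy of activation is the difference in Gibbs energy between the saddle point and the starting molecules, with thermal and entropic terms included at a chosen temperature and standard state. Here one obtains a barrier in free energy (harmonic, 1 atm) above the separated molecules at ωB97M-V/def2-TZVP//B3LYP-D3(BJ)/def2-SVP in the gas phase that comes to 21.1 kcal/mol. Treating the softest vibrations differently leads to a barrier in free energy (low modes after Grimme, 1 atm) above the separated molecules at ωB97M-V/def2-TZVP//B3LYP-D3(BJ)/def2-SVP in the gas phase that comes to 21.5 kcal/mol. Changing the standard state as well leaves a barrier in free energy (low modes after Grimme, 1 M) above the separated molecules at ωB97M-V/def2-TZVP//B3LYP-D3(BJ)/def2-SVP in the gas phase that comes to 19.6 kcal/mol.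

Then the method, with the structures kept as they are: on the geometries optimised at B3LYP-D3(BJ)/def2-SVP, the saddle point's and those of the minima on both sides, the barrier in electronic energy above the separated molecules in the gas phase comes to 1.0 kcal/mol at B3LYP-D3(BJ)/def2-SVP, 0.5 kcal/mol at B3LYP-D3(BJ)/6-31G(d), 7.1 kcal/mol at M06-2X/6-311+G(d,p), 10.0 kcal/mol at M06-2X/def2-TZVP and 6.4 kcal/mol at ωB97M-V/def2-TZVP. Against the geometry's own method, going from B3LYP-D3(BJ)/def2-SVP to M06-2X/def2-TZVP//B3LYP-D3(BJ)/def2-SVP, in electronic energy in the gas phase, raises the barrier, counted from the separated molecules, by 8.9 kcal/mol.

Finally the surroundings. For the polar medium, going from the gas phase to the SMD (solvation model based on density) continuum model of acetonitrile at B3LYP-D3(BJ)/def2-SVP, in electronic energy, raises the barrier, counted from the separated molecules, by 2.8 kcal/mol. For the other one, going from the gas phase to the SMD (solvation model based on density) continuum model of toluene at B3LYP-D3(BJ)/def2-SVP, in electronic energy, raises the barrier, counted from the separated molecules, by 2.8 kcal/mol.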